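What do these two molecules do when they meet, and how do the two possible approaches compare?

Begin with the drawings, before any energy. One molecule is `CC(=O)/[CH:9]=[N+:3](/C)[O-:7]`. Its C9 carries an acetyl group and one hydrogen and is double-bonded to N3. N3 carries a methyl group and the formal positive charge, and O7 on N3 carries the formal negative charge. The other molecule is `C1C[CH:6]=[CH:8]1`, a four-membered ring. Its C8 and C6 are joined by the double bond, each carries one hydrogen, and two methylene groups complete the ring. The three atoms C9, N3 and O7 form a chain whose two ends, C9 and O7, can each reach one carbon of that double bond.

The reaction as drawn is `CC(=O)/[CH:9]=[N+:3](/C)[O-:7].C1C[CH:6]=[CH:8]1>>CC(=O)[C@H:9]1[N:3](C)[O:7][C@H:6]2CC[C@@H:8]12`. Two bonds form, C9-C8 and O7-C6. C9-N3 drops to a single bond, and C8-C6 drops to a single bond. The product holds a five-membered ring of C9, N3, O7, C6 and C8, fused to the four-membered ring.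

Here is the fork. Both paths make these two bonds, and both are s-trans: the oxygen of the acetyl carbonyl stands on the side of its bond to C9 away from the double bond C9-N3. The paths go by different names. Path 2 is exo: the rest of the alkene's ring, the ring that holds C8 and C6, points away from N3. It ends in `CC(=O)[C@@H:9]1[C@@H:8]2CC[C@@H:6]2[O:7][N:3]1C`. Path 1 is endo: that ring points to the side of N3. It ends in `CC(=O)[C@@H]1[C@H]2CC[C@H]2ON1C`.

The forecaster reasoned that the endo approach would bring the two methylene carbons close to the methyl group on N3 and the acetyl group on C9, but was mistaken about the acetyl group, which is trans to that methyl group and lies on the exo side. By the same mistake, it reasoned that the exo approach would keep them clear of both groups. The forecaster assumed that the endo approach would gain no attraction to make up for that contact. The forecaster expected that path 2 would have the lower barrier. The forecaster guessed a size for the gap between the two barriers as well.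

Unless something else is named, barriers are counted from the separated molecules and given in electronic energy, in the gas phase, at ωB97M-V/def2-TZVP//B3LYP-D3(BJ)/def2-SVP. On the order of the barriers, the blind forecast that path 2 would have the lower barrier holds: the barrier in electronic energy above the separated molecules at ωB97M-V/def2-TZVP//B3LYP-D3(BJ)/def2-SVP in the gas phase on path 1, 14.2 kcal/mol, is higher than that on path 2, 12.4 kcal/mol. The blind forecast of 1.5 kcal/mol for the gap by which path 2 would lie below the other, both barriers taken in electronic energy above the separated molecules at ωB97M-V/def2-TZVP//B3LYP-D3(BJ)/def2-SVP in the gas phase, came out 0.3 kcal/mol too small, which counts as a hit.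

Here the two barriers give the verdict: path 2 is favoured over path 1, of the paths computed. Between the two saddle points, the barrier in electronic energy above the separated molecules at ωB97M-V/def2-TZVP//B3LYP-D3(BJ)/def2-SVP in the gas phase of path 2 lies 1.8 kcal/mol below that of path 1. Now to the products at the ends of the two paths: the reaction energy in electronic energy between the separate, relaxed molecules of the two sides at ωB97M-V/def2-TZVP//B3LYP-D3(BJ)/def2-SVP in the gas phase on path 2, -40.5 kcal/mol, is lower than that on path 1, -38.3 kcal/mol.

How do the two transition states compare in structure? The bond orders are of Wiberg's kind, in the IAO basis and the charges are IAO charges, at B3LYP-D3(BJ)/def2-SVP. The transition state is early in both paths. Take the two new bonds on path 2: at the transition state of path 2, O7-C6 and C9-C8 are about equally far along. Ask the same of path 1: C9-C8 and O7-C6 are about equally far along at the transition state of path 1. Set beside each other, the two paths are about the same in the share of its change in bond order that C9-C8 has made, the share of its change in bond order that O7-C6 has made, the charge on C9, the charge on O7, the charge on C8 and the charge on C6, all at the transition state.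

A second pair of barriers stands beside those already given: the barrier in electronic energy above the separated molecules at B3LYP-D3(BJ)/def2-SVP in the gas phase on path 1, 10.0 kcal/mol, is higher than that on path 2, 8.0 kcal/mol.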